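Notes to self on the ring closure of `[O:6]=[N+:8]=[CH-:7]` with `O=[C:2]=[NH:9]`. Start with the bookkeeping. Two bonds have to be made: C2-C7 forms, joining the carbon end of the three-atom partner to the central carbon of the other one, and N9-O6 forms, joining the oxygen end to the nitrogen that carries a hydrogen. Nothing is cut outright in the drawing. Of the bonds already present, N9-C2 and O6-N8 drop to single bonds. Each is drawn double in the reactant and is a ring bond in the product. The product is `O=[c:2]1[cH:7][n:8][o:6][nH:9]1`, a ring of five atoms with the carbonyl oxygen left outside on C2. Going round that ring as drawn: C2, C7, N8, O6, N9, and back to C2. The whole labelled equation, for the record, is `[O:6]=[N+:8]=[CH-:7].O=[C:2]=[NH:9]>>O=[c:2]1[cH:7][n:8][o:6][nH:9]1`.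

At the saddle point the reacting atoms form a ring of five atoms, and both new contacts belong to that one closing loop.

Questions I want answered while walking the path from the reactant end to the product end. Where on the path does the transition state lie? How high is it? How long are the two new bonds there, and what are their bond orders? Do the two new bonds change together or one after the other? And how do the two bonds stand near the product end?

Conventions before any number, so I do not have to look them up again. On energies: what follows is electronic energy at B3LYP-D3(BJ)/def2-SVP in the gas phase wherever nothing else is named, with each barrier counted from the complex of the two partners. On bonding measures: by bond order is meant the Wiberg bond order in the IAO basis, by charge the IAO charge.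

Now the top of the path. The things to look at there are the carbon-carbon contact and the nitrogen-oxygen contact, side by side, each with its length and its bond order. In the calculation, at 38% of the stretch of the path in which the bonds change the electronic energy at B3LYP-D3(BJ)/def2-SVP in the gas phase is 42.4 kcal/mol above the complex of the two partners, with C2-C7 at 1.78 Å (bond order 0.57), N9-O6 at 2.24 Å (0.27). As for the place of the saddle point, the transition state comes at 38% of the stretch of the path in which the bonds change.

The height of that point is the quantity to carry away. The geometry level has a barrier of 42.4 kcal/mol in electronic energy above the complex of the two partners at B3LYP-D3(BJ)/def2-SVP in the gas phase. A single-point energy on the same geometries comes out as a barrier of 48.2 kcal/mol in electronic energy above the complex of the two partners at ωB97M-V/def2-TZVP//B3LYP-D3(BJ)/def2-SVP in the gas phase.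

Next the question of sequence, which the drawn structures leave open: both new bonds appear in one arrow on the page, and nothing in the drawing says how they are timed. The computed bond orders along the path settle it: along the path C2-C7 changes before N9-O6.

Last stop, close to the product end. What to look at here is again the same pair of bonds, with their lengths and bond orders, and the energy that remains relative to the starting complex. Close to the finished ring, at 98% of the stretch of the path in which the bonds change the electronic energy at B3LYP-D3(BJ)/def2-SVP in the gas phase is 12.3 kcal/mol above the complex of the two partners, with C2-C7 at 1.48 Å (bond order 1.01), N9-O6 at 1.59 Å (0.88).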